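`[H]/N=[N:3]\[C:5](O)(/C(N)=N\[H])[O:9][CH3:6]`

Look at C5 in the reactant before anything else. It is a saturated carbon with four different neighbours: a hydroxyl group, the methoxy oxygen O9, the nitrogen N3, and a carbon that bears an amino group and an imine nitrogen. O9 stands between C5 and the methyl carbon C6. N3 is joined by a double bond to a second nitrogen, and that nitrogen carries a hydrogen.

Here is the step as drawn: `[H]/N=[N:3]\[C:5](O)(/C(N)=N\[H])[O:9][CH3:6]>>[H]/N=[N:3]/[CH3:6].[H]/N=C(/N)[C:5](O)=[O:9]`. What has moved? One molecule goes in and two come out. One of them has the methyl carbon C6 on N3. The other has a carboxylic acid group on the carbon that keeps its amino group and its imine nitrogen. So C6-N3 forms, C6-O9 breaks and N3-C5 breaks, while C5-O9 rises to a double bond. Notice that O9 and N3 are the partners of both C6 and C5. Now walk round the reacting atoms: C6 to O9, O9 to C5, C5 to N3, and the new link from N3 back to C6. At the transition state these atoms form a ring of four atoms.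

What would you guess from the drawings alone? Here is how a forecaster reasoned. The forecaster argued that a synchronous shift of a methyl group across such a ring would be expensive. The forecaster reasoned that a methyl carbon would have to invert through a costly planar geometry to bond to two partners at once. The path was expected to run in two stages. N3-C5 should stretch first, pushed by the lone pairs of the oxygens on C5. N3 should then attack C6 from the back side of the C6-O9 bond. The cleavage of C6-O9 and the new carbonyl should come as a second stage on the descent. The transition state should lie roughly midway, with N3-C5 stretched and C6 just beginning to move. The forecaster judged that the barrier would carry the cost of a carbon-nitrogen bond largely broken before any payback from the methyl transfer. It reasoned that the new carbonyl and the lone-pair push would keep the barrier below that of a pure methyl shift.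

Now let us walk the path. What follows is electronic energy at B3LYP-D3(BJ)/def2-SVP in the gas phase wherever nothing else is named, with each barrier counted from the minimum at the reactant end of the path. By bond order is meant the Wiberg bond order in the IAO basis.

What is there to look at near the start of the stretch? Take the three bonds around the moving methyl carbon and C5, each with its length and its bond order. 1% into the stretch of the path in which the bonds change, the electronic energy at B3LYP-D3(BJ)/def2-SVP in the gas phase stands at 24.7 kcal/mol above the minimum at the reactant end of the path; C6-N3 is 2.31 Å long (bond order 0.05), C6-O9 is 1.66 Å long (0.85), N3-C5 is 1.50 Å long (0.89).

Where on the path is the top of the climb? The transition state comes at 29% of the stretch of the path in which the bonds change. The blind forecast that the transition state would be central does not hold: judged by how far the bond changes have come, the transition state is early.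

How high is that saddle point? The climb comes out as a 53.3 kcal/mol barrier in electronic energy above the minimum at the reactant end of the path at B3LYP-D3(BJ)/def2-SVP in the gas phase. Right beside it stands a 58.2 kcal/mol barrier in electronic energy above the minimum at the reactant end of the path at ωB97M-V/def2-TZVP//B3LYP-D3(BJ)/def2-SVP in the gas phase. For the height, the blind forecast of 42.0 kcal/mol for the barrier in electronic energy above the minimum at the reactant end of the path at B3LYP-D3(BJ)/def2-SVP in the gas phase was 11.3 kcal/mol too low.

Do the bonds change together or one after the other? Take the two bonds that break, one at a time. C6-O9 is half changed at 26% of the stretch of the path in which the bonds change. N3-C5 is half changed at 62% of that stretch. On the sequence of this pair, the blind forecast that N3-C5 would change before C6-O9 along the path does not hold: along the path C6-O9 changes before N3-C5. And the new bond to the methyl carbon? Along the path C6-N3 changes before N3-C5.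

What form does the whole path take? The blind forecast that the path would run in two stages does not hold: the path runs in one stage.

Now go on past the saddle point and look at the same three bonds again. How long is each one there, and what bond order does it have? 51% into the stretch of the path in which the bonds change, the electronic energy at B3LYP-D3(BJ)/def2-SVP in the gas phase stands at 34.7 kcal/mol above the minimum at the reactant end of the path; C6-N3 is 1.85 Å long (bond order 0.77), C6-O9 is 2.33 Å long (0.08), N3-C5 is 1.71 Å long (0.54).

At 51% of that stretch the path is not yet at its end: the energy there lies 56.4 kcal/mol above the minimum at the product end of the path. The calculation closes on a reaction energy in electronic energy between the minima at the two ends of the path at B3LYP-D3(BJ)/def2-SVP in the gas phase that comes to -21.7 kcal/mol.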